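`Clc1cccc([N:3]=[N+:6]=[N-:9])c1.CO/[CH:2]=[CH:8]/[N+](=O)[O-]`

On the alkene, C2 carries a methoxy group and C8 carries a nitro group. On the azide, N3 carries a chlorophenyl ring, N9 is the terminal nitrogen, and N6 stands between them. The drawn step is `Clc1cccc([N:3]=[N+:6]=[N-:9])c1.CO/[CH:2]=[CH:8]/[N+](=O)[O-]>>CO[C@@H:2]1[N:3](c2cccc(Cl)c2)[N:6]=[N:9][C@H:8]1[N+](=O)[O-]`.

The step drawn here, read from left to right, is a 1,3-dipolar cycloaddition of an azide to an alkene.

N3-C2 and N9-C8 are the two new bonds, and C2-C8 and N3-N6 each drop to a single bond. The product holds a five-membered ring.

What should such structures cost, and what should they release? The forecaster reasoned that the azide must bend and that the alkene must lose its planarity. It expected the methoxy and nitro groups on opposite alkene carbons to reduce the barrier relative to a plain olefin. It thought that the chlorine would slightly lower the azide's orbitals. For the overall energy, the forecaster reasoned that two pi bonds give two sigma bonds, so the step should release energy. It expected the nitro and methoxy groups to lose some conjugation.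

How high is the barrier? What follows is electronic energy at ωB97M-V/def2-TZVP on geometries from B3LYP-D3(BJ)/def2-SVP in the gas phase, with each barrier counted from the separated molecules, wherever nothing else is named. The calculation finds a barrier of 19.7 kcal/mol above the separated molecules, in electronic energy at ωB97M-V/def2-TZVP//B3LYP-D3(BJ)/def2-SVP in the gas phase. The blind forecast of 15.0 kcal/mol for the barrier in electronic energy above the separated molecules at ωB97M-V/def2-TZVP//B3LYP-D3(BJ)/def2-SVP in the gas phase came out 4.7 kcal/mol too low.

What happens to that barrier as the kind of energy changes? Zero-point energy is the first correction, and it leaves a barrier of 20.2 kcal/mol above the separated molecules, in electronic energy with zero-point energy at ωB97M-V/def2-TZVP//B3LYP-D3(BJ)/def2-SVP in the gas phase. Enthalpy comes next, with a barrier of 19.9 kcal/mol above the separated molecules, in enthalpy at ωB97M-V/def2-TZVP//B3LYP-D3(BJ)/def2-SVP in the gas phase. The harmonic treatment of free energy shows a barrier of 32.8 kcal/mol above the separated molecules, in free energy (harmonic, 1 atm) at ωB97M-V/def2-TZVP//B3LYP-D3(BJ)/def2-SVP in the gas phase. Treating the low modes after Grimme yields a barrier of 34.2 kcal/mol above the separated molecules, in free energy (low modes after Grimme, 1 atm) at ωB97M-V/def2-TZVP//B3LYP-D3(BJ)/def2-SVP in the gas phase.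

The standard state of a free energy for dissolved species is the reference concentration at which each molecule is counted, in place of a reference pressure. The harmonic treatment on that footing has a barrier of 30.9 kcal/mol above the separated molecules, in free energy (harmonic, 1 M) at ωB97M-V/def2-TZVP//B3LYP-D3(BJ)/def2-SVP in the gas phase. The low-mode treatment on the same footing has a barrier of 32.3 kcal/mol above the separated molecules, in free energy (low modes after Grimme, 1 M) at ωB97M-V/def2-TZVP//B3LYP-D3(BJ)/def2-SVP in the gas phase.

From where is the count made? The two partners also form a complex at the reactant end of the path, and from that minimum the calculation has a barrier of 26.4 kcal/mol above the complex of the two partners, in electronic energy at ωB97M-V/def2-TZVP//B3LYP-D3(BJ)/def2-SVP in the gas phase. The same zero in free energy shows a barrier of 27.1 kcal/mol above the complex of the two partners, in free energy (low modes after Grimme, 1 M) at ωB97M-V/def2-TZVP//B3LYP-D3(BJ)/def2-SVP in the gas phase. Counted from the complex of the two partners the barrier in electronic energy at B3LYP-D3(BJ)/def2-SVP in the gas phase is 9.0 kcal/mol higher than counted from the separated molecules. The depth of the complex is no sharp number here: in a double-zeta basis close partners borrow each other's basis functions, and that lowers both the complex and the transition state by a few kcal/mol against the separated molecules.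

Where does the step lead? The path ends with a -19.2 kcal/mol reaction energy between the minima at the two ends of the path, in electronic energy at ωB97M-V/def2-TZVP//B3LYP-D3(BJ)/def2-SVP in the gas phase. The smaller basis has a -12.5 kcal/mol reaction energy between the minima at the two ends of the path, in electronic energy at B3LYP-D3(BJ)/def2-SVP in the gas phase. The free molecules show a -25.9 kcal/mol reaction energy between the separate, relaxed molecules of the two sides, in electronic energy at ωB97M-V/def2-TZVP//B3LYP-D3(BJ)/def2-SVP in the gas phase. The blind forecast of -30.0 kcal/mol for the reaction energy in electronic energy between the separate, relaxed molecules of the two sides at ωB97M-V/def2-TZVP//B3LYP-D3(BJ)/def2-SVP in the gas phase came out 4.1 kcal/mol too low.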